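Look at the two reactants as drawn: `C[C:9](=O)[N:2](C)N[C:7](N)=[O:4]` for the amino member and `C[C:9](=O)[N:2](C)N[C:7](=[O:4])O` for the hydroxy member. In both, N2 carries a methyl group and the acetyl carbon C9, and a nitrogen with one hydrogen links N2 to C7. C7 is doubly bonded to O4. Where does the one change sit? On C7 itself, an atom that takes on a bond: an amino group in one member, a hydroxy group in the other. The labelled reaction `C[C:9](=O)[N:2](C)N[C:7](N)=[O:4]>>C[C:9](=O)[O:4][C:7]1(N)N[N:2]1C` tells you what must happen. N2-C7 forms and closes a three-membered ring. C9-O4 forms, and N2-C9 breaks. C7-O4 drops to a single bond. The reacting atoms N2, C7, O4 and C9 make a ring of four atoms at the transition state.

What would you expect from the structures alone? The forecaster reasoned that an amino group should feed its lone pair into the carbonyl group more strongly than a hydroxy group would. The forecaster argued that O4 would then attack C9 more readily in the amino member, while C7 would accept N2 less willingly there. The forecaster pictured the acetyl transfer to O4 running ahead of ring closure, so that the reach of O4 should weigh more on the barrier. It reasoned that the two effects would partly cancel, and it expected the amino member to have the lower barrier by a small gap.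

A word on conventions: barriers are counted from the minimum at the reactant end of the path; unless something else is named they are given in electronic energy, in the gas phase, at ωB97M-V/def2-TZVP//B3LYP-D3(BJ)/def2-SVP. On the order of the two members, the blind forecast that the amino member would have the lower barrier holds: the barrier in electronic energy above the minimum at the reactant end of the path at ωB97M-V/def2-TZVP//B3LYP-D3(BJ)/def2-SVP in the gas phase for the hydroxy member, 69.5 kcal/mol, is higher than that for the amino member, 66.3 kcal/mol. The barrier in electronic energy above the minimum at the reactant end of the path at ωB97M-V/def2-TZVP//B3LYP-D3(BJ)/def2-SVP in the gas phase of the hydroxy member lies 3.2 kcal/mol above that of the amino member. As for the size of that difference, the blind forecast of 2.0 kcal/mol for the gap by which the amino member would lie below the other, both barriers taken in electronic energy above the minimum at the reactant end of the path at ωB97M-V/def2-TZVP//B3LYP-D3(BJ)/def2-SVP in the gas phase, came out 1.2 kcal/mol too small, which counts as a hit.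

Now turn to the saddle points; bond orders are Wiberg bond orders in the IAO basis and charges are IAO charges, at B3LYP-D3(BJ)/def2-SVP. The varied group stands on C7. What charge does that atom carry? In the calculation, the charge on C7 at the transition state of the hydroxy member, 0.59 e, is more positive than that at the transition state of the amino member, 0.51 e. The bond to C7 comes next: N2-C7 is further along than C9-O4 at the transition state of the amino member, and at the transition state of the amino member, N2-C9 is less advanced than N2-C7. For the other compound, at the transition state of the hydroxy member, C9-O4 is less advanced than N2-C7, and at the transition state of the hydroxy member, N2-C7 is further along than N2-C9. The forecaster's guess that the acetyl transfer to O4 would run ahead of ring closure therefore does not hold in either member. How long is the breaking bond? The optimised structures show that N2-C9 at the transition state of the hydroxy member, 1.79 Å, is longer than that bond at the transition state of the amino member, 1.74 Å. Beyond that, the two members are about the same in the N2-C7 distance, the C9-O4 distance, the charge on O4, the charge on C9 and the charge on N2, all at the transition state. On the place along the path, the transition state is central in both members. Where does the step end? Computed between the minima, the reaction energy in electronic energy between the minima at the two ends of the path at ωB97M-V/def2-TZVP//B3LYP-D3(BJ)/def2-SVP in the gas phase for the amino member, 40.9 kcal/mol, is lower than that for the hydroxy member, 43.0 kcal/mol.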